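`Clc1ccc([CH:5]=[N+:6]=[N-:2])cc1.FC(F)(F)OC[C:9]#[CH:3]`

The ring in which the bonds change has five atoms, C5, N6 and N2 from one molecule and C3 and C9 from the other, as the reaction drawn here has them: `Clc1ccc([CH:5]=[N+:6]=[N-:2])cc1.FC(F)(F)OC[C:9]#[CH:3]>>FC(F)(F)OC[C:9]1=[CH:3][N:2]=[N:6][C@@H:5]1c1ccc(Cl)cc1`.

The step drawn here, read from left to right, is a 1,3-dipolar cycloaddition of a diazo compound to an alkyne.

Take the left side atom by atom. C5 carries one hydrogen and a benzene ring with chlorine in the para position, and it is bonded to N6, which is bonded in turn to the terminal N2. N6 carries the formal plus charge and N2 the formal minus charge. The second molecule is a terminal alkyne: C3 carries a hydrogen, and C9 carries the methylene group that leads through oxygen to the trifluoromethyl group.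

Now the right side. Two bonds form, C5-C9 and N2-C3. Reading round the new ring, C5 is joined to N6, N6 to N2, N2 to C3, C3 to C9, and C9 back to C5. C5-N6 drops to a single bond. C9-C3 is drawn triple on the left and double on the right, and N2-N6 is drawn double on both sides. The chlorinated benzene ring stays outside the new ring on C5, and the chain with the trifluoromethyl group stays outside it on C9. C5 is the one stereocentre drawn in the product.

The atoms to watch along the path are C5 and C9, and N2 and C3. Here the level is B3LYP-D3(BJ)/def2-SVP in the gas phase, energies are told in electronic energy and a barrier is measured from the complex of the two partners, save where something else is named. By bond order is meant the Wiberg bond order in the IAO basis. In the calculation, for C5 and C9 and for N2 and C3, the point at 4% of the stretch of the path in which the bonds change has an electronic energy at B3LYP-D3(BJ)/def2-SVP in the gas phase of 9.3 kcal/mol above the complex of the two partners, with 2.60 Å for C5-C9 (bond order 0.07), 2.55 Å for N2-C3 (0.07).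

Where does the transition state lie on this stretch? 33% of the stretch of the path in which the bonds change lies before the transition state.

And how far have the two forming bonds come there? At the transition state the two forming bonds stand, on average, at 27% of their change in bond order; under 40% counts as early and over 60% as late, so it is early; the per cent of the stretch measures something else, the place on the way.

How high does the transition state stand? The calculation finds a 16.3 kcal/mol barrier in electronic energy above the complex of the two partners at B3LYP-D3(BJ)/def2-SVP in the gas phase. Beside it stands an 18.8 kcal/mol barrier in electronic energy above the complex of the two partners at ωB97M-V/def2-TZVP//B3LYP-D3(BJ)/def2-SVP in the gas phase.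

Along the path the bonds change in one stage. On the computed path, for C5-C9 and N2-C3, the point at 98% of the stretch of the path in which the bonds change has an electronic energy at B3LYP-D3(BJ)/def2-SVP in the gas phase of 37.2 kcal/mol below the complex of the two partners, with 1.55 Å for C5-C9 (bond order 0.96), 1.55 Å for N2-C3 (1.01).

The point at 98% of that stretch is not the path's end: its energy stands 7.1 kcal/mol above the minimum at the product end of the path. The whole step has a reaction energy that comes to -44.3 kcal/mol in electronic energy between the minima at the two ends of the path at B3LYP-D3(BJ)/def2-SVP in the gas phase.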